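`CS[C:1](=[S:9])[O:3][c:5]1cccc(-c2ccc(Br)cc2)c1`

Three partners sit on C1 of the reactant, a methylthio group, the doubly bonded sulfur S9 and the singly bonded oxygen O3, and O3 has the aromatic carbon C5 as its second neighbour: `CS[C:1](=[S:9])[O:3][c:5]1cccc(-c2ccc(Br)cc2)c1>>CS[C:1]([S:9][c:5]1cccc(-c2ccc(Br)cc2)c1)=[O:3]`. The step drawn here, read from left to right, is a 1,3 shift of an aryl group from oxygen to sulfur in O-aryl thiono compounds. The molecule on the left is a dithiocarbonate whose two singly bonded heteroatoms at C1 are the sulfur of the methylthio group and O3. The group on O3 is a biaryl: C5 belongs to a benzene ring, and the position meta to C5 in that ring carries a second benzene ring, which has a bromine atom para to the bond joining the two rings. The molecule on the right is also a dithiocarbonate, now with a carbonyl group at its centre: C1 carries O3 as a doubly bonded oxygen, and its two single bonds to heteroatoms go to sulfur, one to the methylthio sulfur and one to S9. S9 is bonded to C5 and links the biaryl group to C1. One bond is new on the product side, C5-S9. One bond is gone, C5-O3. At C1, O3-C1 rises to a double bond and C1-S9 drops to a single bond. C5 has two ring neighbours besides its heteroatom partner. On the product side, O3 has C1 as its one partner, and S9 has two partners, C1 and C5. The comparison is of electronic energies in the gas phase; by reaction energy is meant the difference between the reactant and the product, each at its lowest located minimum; both levels are run on one set of geometries, from B3LYP-D3(BJ)/def2-SVP. The reaction energy of this step is -13.5 kcal/mol at B3LYP-D3(BJ)/def2-SVP, -15.9 kcal/mol at B3LYP-D3(BJ)/def2-TZVP: the reaction energy shifts by -2.4 kcal/mol. For this class (253 counted steps), shifts run from -2.9 kcal/mol to -2.2 kcal/mol in eight cases of ten, with a median of -2.4 kcal/mol; this step is among those counted and lies inside that span. For a further step in this class, the class's rule gives that step's reaction energy at B3LYP-D3(BJ)/def2-TZVP as the one at B3LYP-D3(BJ)/def2-SVP less 2.4 kcal/mol, give or take 0.5 kcal/mol, that span's farthest reach from its median; the margin tells how well the one level can stand in for the other in this class, not how accurate either is. Worked on this step, -13.5 kcal/mol less 2.4 kcal/mol makes -15.9 kcal/mol: the value at B3LYP-D3(BJ)/def2-TZVP, to the tenth; the rule aside, 2.4 kcal/mol separates the value at B3LYP-D3(BJ)/def2-SVP from the value at B3LYP-D3(BJ)/def2-TZVP.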